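Take the reaction as drawn: `c1c2CC[C@@H]3c4c([c:4]c(c(c4C(N3c2ccc1OC)=O)C)OC)OC[CH:3]=[CH2:6]>>c12CC[C@@H]3c4c5[c:4](c(c(c4C(N3c1ccc(c2)OC)=O)C)OC)[C@H:3]([CH2:6])CO5`

What sits on and next to the reacting atoms? C4 is a carbon of the benzene ring that also carries the methyl group, and it bears no hydrogen. One ring neighbour of C4 carries a methoxy group; the other carries the ether oxygen of the allyl group. C3 is the inner alkene carbon of that group: it bears one hydrogen, is joined to the methylene next to the oxygen, and is double-bonded to C6, the terminal methylene carbon.

Which bonds change? In kind, the step is a five-membered ring closure by an aryl radical on an allyl group. C3-C4 is the new bond, and C6-C3 becomes single. No bond breaks as drawn. The new ring runs through C4, C3, the methylene, the oxygen and the ring carbon that bears the oxygen, and C6 hangs outside it as a methylene end.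

How long are these bonds in the reactant, at the transition state and in the product? The alkene carbons have C6-C3 at 1.32 Å at the start of the path. Across the forming bond the calculation returns C3-C4 at 2.26 Å in the transition state, beside C6-C3 of length 1.35 Å at the saddle. The new ring carries C3-C4 measuring 1.52 Å at the product end of the path, with C6-C3 of length 1.48 Å at the path's end.

How high is the barrier, and what energy separates the two sides? For the energies, the zero is the reactant-side minimum, with gas-phase electronic energy. The source of both geometries and energies is OrbMol v2, a neural network potential. The calculation gives a barrier that comes to 3.8 kcal/mol. The step comes with a reaction energy of -29.6 kcal/mol from the first minimum to the last. The barrier belongs to a single initial conformer. The potential approximates ωB97M-V with def2-TZVPD.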